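The forecaster could see the two structures of the step, the bonds that change, the level and the medium; it could see none of the computed numbers. What it looked at is this step: `c1coc([C:5]([O:6][CH2:1][C:2]#[CH:7])=[CH2:4])c1>>c1coc([C:5](=[O:6])[CH2:4][CH:7]=[C:2]=[CH2:1])c1`. The step drawn here, read from left to right, is a propargyl Claisen-type [3,3]-sigmatropic rearrangement to an allene.

In the reactant, C5 carries the furan ring, a double bond to C4 and a single bond to O6. O6 is joined to C1, and C1 to C2, which carries a triple bond to C7. C4-C7 forms and O6-C1 breaks. C5-O6 rises to a double bond, C4-C5 drops to a single bond, C1-C2 rises to a double bond and C2-C7 drops to a double bond. The product has a carbonyl group at C5, and C4, now a methylene group, links it to the allene made of C7, C2 and C1. The atoms C4, C5, O6, C1, C2 and C7 make up the ring of six atoms at the transition state.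

The forecaster reasoned that the furan ring would delocalize a little positive character at C5 as the carbon-oxygen bond loosened, which should lower the barrier somewhat. It reasoned that the alkyne should be a poorer partner than an alkene, since its linear carbon would have to bend. The forecaster judged that the driving force of forming a conjugated furyl ketone would compensate. From these effects the forecaster inferred a single figure for the barrier. The forecaster expected the breaking carbon-oxygen bond to be stretched at the saddle point and the forming carbon-carbon distance to be still long. The forecaster concluded that the transition state should sit roughly in the middle of the path, since the carbon-oxygen bond would be partly broken and the allene would not yet be formed.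

The calculation takes up these questions in turn. Unless something else is named, an energy here is a free energy (harmonic, 1 M) at ωB97M-V/def2-TZVP on geometries from B3LYP-D3(BJ)/def2-SVP in the gas phase, and a barrier is counted from the minimum at the reactant end of the path. The path runs in one stage, over a saddle point with a single imaginary frequency of 468i cm-1. Between `C#CCOC(=C)c1ccco1` and `C=C=CCC(=O)c1ccco1` stands a -28.2 kcal/mol reaction energy in free energy (harmonic, 1 M) between the minima at the two ends of the path at ωB97M-V/def2-TZVP//B3LYP-D3(BJ)/def2-SVP in the gas phase. The calculation assigns the step a barrier in free energy (harmonic, 1 M) above the minimum at the reactant end of the path at ωB97M-V/def2-TZVP//B3LYP-D3(BJ)/def2-SVP in the gas phase that comes to 25.9 kcal/mol. The blind forecast of 28.0 kcal/mol for the barrier in free energy (harmonic, 1 M) above the minimum at the reactant end of the path at ωB97M-V/def2-TZVP//B3LYP-D3(BJ)/def2-SVP in the gas phase came out 2.1 kcal/mol too high.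

The geometry comes next. For the new bond the calculation has a C4-C7 distance of 1.52 Å at the product end of the path and a C4-C7 distance of 2.06 Å at the transition state. The forecast of 2.25 Å for C4-C7 came out 0.19 Å too long. The bond that breaks shows an O6-C1 distance of 1.43 Å at the reactant end of the path and an O6-C1 distance of 1.63 Å at the transition state. The forecast of 1.95 Å for O6-C1 came out 0.32 Å too long.

How far have the bonds come at the saddle point? By bond order is meant the Wiberg bond order in the IAO basis, by charge the IAO charge, at B3LYP-D3(BJ)/def2-SVP. The forming and breaking bonds show a bond order of 0.42 for C4-C7 at the transition state and a bond order of 0.67 for O6-C1. Among the other bonds of the ring stand a bond order of 1.22 for C5-O6, a bond order of 1.26 for C1-C2 and a bond order of 1.42 for C4-C5. The former triple bond has a bond order of 2.41 for C2-C7. The atoms of the breaking bond carry charges as well. O6 bears -0.36 e on O6 at the reactant end of the path and -0.38 e on O6 at the transition state. C1 bears -0.05 e on C1 at the reactant end of the path and -0.09 e on C1 at the transition state. The motion across the saddle point divides as well: of the stretching of the two forming and breaking bonds in the imaginary mode, C4-C7 makes up 73%. Measured along the bond orders, C4-C7 has covered 42% of the way to its product bond order at the transition state, and O6-C1 has covered 28% of the way to its product bond order. On average the two forming and breaking bonds stand at 35% of their change in bond order. The blind forecast that the transition state would be central does not hold: the saddle point is early.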